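`[CH2:2]=[S+:4][O-:8].C/[CH:3]=[CH:1]\CO>>C[C@H:3]1[O:8][S:4][CH2:2][C@H:1]1CO`

`[CH2:2]=[S+:4][O-:8].C/[CH:3]=[CH:1]\c1cccc(C#N)c1>>C[C@H:3]1[O:8][S:4][CH2:2][C@H:1]1c1cccc(C#N)c1`

Read from left to right, both reactions drawn here are of one class: each is a 1,3-dipolar cycloaddition of a sulfine (a thiocarbonyl oxide) to an alkene.

The two structures differ at one place: the substituent on the alkene carbon C1 is a hydroxymethyl group in the hydroxymethyl member and a 3-cyanophenyl group in the 3-cyanophenyl member. The rest of the drawings is shared. The dipole in both reactions is the parent sulfine, a three-atom chain in which the methylene carbon C2 is doubly bonded to S4. S4 carries a formal positive charge and is singly bonded to O8, which carries a formal negative charge. The alkene has its double bond between C1 and C3, with a methyl group on C3 and the two substituents drawn cis. Two bonds form, C2-C1 and O8-C3, and they join the ends of the dipole to the ends of the alkene. C2-S4 drops to a single bond, and C1-C3 drops to a single bond. The changed group therefore sits directly on an atom that gains a bond. In the 3-cyanophenyl member, a ring carbon is attached to C1 and the cyano group stands meta to that carbon; in the hydroxymethyl member, the hydroxyl group stands on the carbon attached to C1. Each product is a neutral, saturated five-membered ring of C1, C3, O8, S4 and C2, with the methyl group on C3 and the varied group on C1.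

At 1.0 kcal/mol or less a gap counts as too close to call; the numbers compared are electronic energies in the gas phase; the geometries come from B3LYP-D3(BJ)/def2-SVP for both levels; for either member a barrier is the height above the separated molecules. The members are compared by their exo transition states, and the endo ones are left out.

The barriers at B3LYP-D3(BJ)/def2-SVP are 8.5 kcal/mol for the hydroxymethyl member and 9.1 kcal/mol for the 3-cyanophenyl member: the two lie 0.6 kcal/mol apart, too close to call.

At ωB97M-V/def2-TZVP the barrier is 18.1 kcal/mol for the hydroxymethyl member and 20.3 kcal/mol for the 3-cyanophenyl member; the hydroxymethyl member's is the lower by 2.2 kcal/mol.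

From B3LYP-D3(BJ)/def2-SVP to ωB97M-V/def2-TZVP the hydroxymethyl member's barrier moves by +9.6 kcal/mol and the 3-cyanophenyl member's by +11.2 kcal/mol; taken as the 3-cyanophenyl member's barrier less the hydroxymethyl member's, the gap is +0.6 kcal/mol at B3LYP-D3(BJ)/def2-SVP and +2.2 kcal/mol at ωB97M-V/def2-TZVP, a move of 1.6 kcal/mol.

For the 450 pairs counted in this class, which 356 reactions make up, by size, the median move is 11.6 kcal/mol for a barrier and 0.7 kcal/mol for a gap, and eight gaps of ten move by 1.2 kcal/mol or less; the order that is called at B3LYP-D3(BJ)/def2-SVP, in 302 pairs, stands at ωB97M-V/def2-TZVP in 254, is turned round in none and is too close to call in 48; the class's count takes in this pair too.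

Where a further pair of the class comes in, what the gap is at B3LYP-D3(BJ)/def2-SVP serves as the estimate at ωB97M-V/def2-TZVP, and eight of ten stay within 1.2 kcal/mol of that; against a gap's 0.7 kcal/mol, a barrier's own median move is 11.6 kcal/mol: twice as much or more; what is counted is what the change of level does to a pair's gap, not the error of either level.

The gap of this pair moves by 1.6 kcal/mol, which lies beyond the 1.2 kcal/mol that covers eight cases of ten; and an order that cannot be called at B3LYP-D3(BJ)/def2-SVP is called at ωB97M-V/def2-TZVP: the lower barrier is the hydroxymethyl member's.

How often such an estimate holds was counted on some computed cases of the class; for further cases it may hold less often.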